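Look at what sits on the ring in `[H]/[N:6]=[C:2]1/[CH:7]=[C:4](C)O[C:9]1=C>>C=[C:9]1O[C:4]1(C)[CH:7]=[C:2]=[NH:6]`. C2 carries N6, a nitrogen with one hydrogen on it, joined to C2 by a double bond. Next to C2 stands C9, which holds a methylene end outside the ring and is bonded to the ring oxygen. On the other side of C2 comes C7, with one hydrogen, and C7 is double-bonded to C4, which carries the methyl group and the same ring oxygen. The starting material is a five-membered ring with that one oxygen in it. The product has a three-membered ring of C9, C4 and the oxygen in its place, with the methylene still on C9, the methyl group still on C4, and a chain of C7, C2 and N6 attached to C4.

Reading across the arrow, the new bond C9-C4 forms and C9-C2 breaks. C2-C7 rises to a double bond, and C4-C7 drops to a single bond. So C9 changes partner, from C2 to C4. At the saddle point, four of the five labelled atoms form a ring, and outside it lies C2-N6, which is drawn double on both sides and changes only in its computed bond order.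

The saddle point and the minima on both sides were optimised at B3LYP-D3(BJ)/def2-SVP, in gas phase; every other level here is a single point on those geometries. What I want to know as someone who makes molecules is plain. How high is the barrier for this change of partner, and what reaction energy comes with it? How far do those two numbers differ from one level to the next?

Barriers are counted from the minimum at the reactant end of the path; unless something else is named they are given in electronic energy, in the gas phase, at B3LYP-D3(BJ)/def2-SVP. This step faces a barrier in electronic energy above the minimum at the reactant end of the path at B3LYP-D3(BJ)/def2-SVP in the gas phase that comes to 92.9 kcal/mol. Between the ends of the path the calculation gives a reaction energy of 47.2 kcal/mol in electronic energy between the minima at the two ends of the path at B3LYP-D3(BJ)/def2-SVP in the gas phase.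

Now the first of the single points. The step now faces a barrier in electronic energy above the minimum at the reactant end of the path at B3LYP/def2-SVP//B3LYP-D3(BJ)/def2-SVP in the gas phase that comes to 92.7 kcal/mol. Beside it stands a reaction energy of 46.6 kcal/mol in electronic energy between the minima at the two ends of the path at B3LYP/def2-SVP//B3LYP-D3(BJ)/def2-SVP in the gas phase. Going from B3LYP-D3(BJ)/def2-SVP to B3LYP/def2-SVP//B3LYP-D3(BJ)/def2-SVP, in electronic energy in the gas phase, moves the barrier, counted from the minimum at the reactant end of the path, by 0.2 kcal/mol, which counts as about the same.

A second single point comes next. The computed climb is a barrier in electronic energy above the minimum at the reactant end of the path at M06-2X/def2-TZVP//B3LYP-D3(BJ)/def2-SVP in the gas phase that comes to 91.3 kcal/mol. The two ends of the step come with a reaction energy of 43.3 kcal/mol in electronic energy between the minima at the two ends of the path at M06-2X/def2-TZVP//B3LYP-D3(BJ)/def2-SVP in the gas phase. Going from B3LYP-D3(BJ)/def2-SVP to M06-2X/def2-TZVP//B3LYP-D3(BJ)/def2-SVP, in electronic energy in the gas phase, lowers the barrier, counted from the minimum at the reactant end of the path, by 1.5 kcal/mol.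

One single point remains. Here the step shows a barrier in electronic energy above the minimum at the reactant end of the path at ωB97M-V/def2-TZVP//B3LYP-D3(BJ)/def2-SVP in the gas phase that comes to 92.4 kcal/mol. Its two ends stand apart by a reaction energy of 44.3 kcal/mol in electronic energy between the minima at the two ends of the path at ωB97M-V/def2-TZVP//B3LYP-D3(BJ)/def2-SVP in the gas phase. Going from B3LYP-D3(BJ)/def2-SVP to ωB97M-V/def2-TZVP//B3LYP-D3(BJ)/def2-SVP, in electronic energy in the gas phase, moves the barrier, counted from the minimum at the reactant end of the path, by 0.4 kcal/mol, which counts as about the same.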